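The question: trace the path of `COC(=O)[N-:5]/[N+:2](C)=[N:3]/C.Cl[C:6]#[CH:4]>>COC(=O)[N:5]1[N:2](C)[N:3](C)[C:6](Cl)=[CH:4]1` from the two reactants to the five-membered ring.

The answer begins with the drawing. One reactant, `C/[N:3]=[N+:2](\C)[N-:5]C(=O)OC`, is a chain of three nitrogen atoms. N5 at one end bears the formal negative charge and the methoxycarbonyl group. N2 in the middle bears the formal positive charge and a methyl group. N3 at the other end bears a methyl group of its own and is joined to N2 by a double bond. The other reactant, `[CH:4]#[C:6]Cl`, is an alkyne with two different ends: C6 bears the chlorine atom, C4 bears the hydrogen atom, and a triple bond joins them.

The product `COC(=O)[N:5]1[CH:4]=[C:6](Cl)[N:3](C)[N:2]1C` is a five-membered ring. Going round it, N5 is joined to N2, N2 to N3, N3 to C6, C6 to C4 and C4 back to N5. All three nitrogen atoms are neutral in it. Two bonds form: N3-C6 and N5-C4. The chlorine stays on C6, which now stands next to N3, and the hydrogen stays on C4, which now stands next to N5, the nitrogen with the methoxycarbonyl group. N3-N2 drops to a single bond, and in the drawn ring a double bond joins C6 and C4.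

The step drawn here, read from left to right, is a 1,3-dipolar cycloaddition of an azimine to an alkyne.

What remains open is where the transition state lies on the path, how high the barrier is, and what the reaction energy is. For the answer, barriers are counted from the complex of the two partners; unless something else is named they are given in electronic energy, in the gas phase, at B3LYP-D3(BJ)/def2-SVP. Distances come here with bond orders, and charges are IAO charges and bond orders are Wiberg bond orders in the IAO basis.

The path has a single stage. Take the pairs N3 with C6 and N5 with C4: at 26% of the stretch of the path in which the bonds change the electronic energy at B3LYP-D3(BJ)/def2-SVP in the gas phase is 11.4 kcal/mol above the complex of the two partners, with N3-C6 at 2.41 Å (bond order 0.16), N5-C4 at 2.24 Å (0.19).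

Where does the transition state lie on the path? The transition state comes at 40% of the stretch of the path in which the bonds change. And how far have the two forming bonds come there in bond order? The two forming bonds have made 28% of their change in bond order at the transition state, on average: by that measure (under 40% early, over 60% late) it is early; where it lies on the way, in per cent of the stretch, is another measure.

How high is the barrier at this transition state? The calculation gives a 12.9 kcal/mol barrier in electronic energy above the complex of the two partners at B3LYP-D3(BJ)/def2-SVP in the gas phase. Beside it, the computed profile has a 17.0 kcal/mol barrier in electronic energy above the complex of the two partners at ωB97M-V/def2-TZVP//B3LYP-D3(BJ)/def2-SVP in the gas phase.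

The bonds to watch remain N3-C6 and N5-C4: at 99% of the stretch of the path in which the bonds change the electronic energy at B3LYP-D3(BJ)/def2-SVP in the gas phase is 40.0 kcal/mol below the complex of the two partners, with N3-C6 at 1.53 Å (bond order 0.99), N5-C4 at 1.51 Å (0.99). The point at 99% of that stretch is not the path's end: its energy stands 15.7 kcal/mol above the minimum at the product end of the path. The calculation finds a reaction energy of -55.7 kcal/mol in electronic energy between the minima at the two ends of the path at B3LYP-D3(BJ)/def2-SVP in the gas phase.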